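Take a look at the reaction as drawn: `O=[C:4]=[C:1](F)F.CC[C:9]#[C:8]C(F)F>>CC[C:9]1=[C:8](C(F)F)[C:4](=O)[C:1]1(F)F`. What sits on the reacting atoms? In `O=[C:4]=[C:1](F)F` you find two fluorines on C1, while C4 carries the oxygen. In `CC[C:9]#[C:8]C(F)F` the triple bond runs between C8 and C9: an ethyl group stands on C9, a difluoromethyl group on C8. Which bonds change? C1-C9 and C4-C8 form, C1-C4 drops to a single bond, and the triple bond ends up as a double bond. The product, `CCC1=C(C(F)F)C(=O)C1(F)F`, holds a four-membered ring.

Now make one change. Replace the difluoromethyl group with a cyclobutyl group and you have `CC[C:9]#[C:8]C1CCC1`. Everything else stays as it was. Where does the change sit? Directly on C8, an atom that gains a bond, and one atom away from C9, which gains the other new bond. That leaves you with some questions. Does the barrier move, and in which direction? What happens to C4-C8, the bond at the changed atom? What happens to C1-C9, at the other end of the triple bond? Does the step end in a different place?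

Here the level is ωB97M-V/def2-TZVP//B3LYP-D3(BJ)/def2-SVP in the gas phase, energies are told in electronic energy and a barrier is measured from the complex of the two partners, save where something else is named. Start with the barrier, then. Going from the cyclobutyl member to the difluoromethyl member raises the barrier in electronic energy above the complex of the two partners at ωB97M-V/def2-TZVP//B3LYP-D3(BJ)/def2-SVP in the gas phase by 4.3 kcal/mol, from 5.6 kcal/mol to 9.9 kcal/mol. There is a second pair of barriers for you to set beside these. The cyclobutyl member has a barrier of 4.3 kcal/mol in electronic energy above the complex of the two partners at B3LYP-D3(BJ)/def2-SVP in the gas phase for the cyclobutyl member. The difluoromethyl member has a barrier of 7.5 kcal/mol in electronic energy above the complex of the two partners at B3LYP-D3(BJ)/def2-SVP in the gas phase for the difluoromethyl member.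

Now open up each transition state. The group you changed stands on C8. Your opening bond is C4-C8. How long is it in each member? C4-C8 at the transition state of the cyclobutyl member, 1.91 Å, is shorter than that bond at the transition state of the difluoromethyl member, 1.99 Å. Then go to the other end of the triple bond: what about C1-C9? C1-C9 at the transition state of the cyclobutyl member, 2.74 Å, is shorter than that bond at the transition state of the difluoromethyl member, 2.83 Å.

For progress along each bond you turn to bond orders: bond orders are Wiberg bond orders in the IAO basis, at B3LYP-D3(BJ)/def2-SVP. Which of the two new bonds has come further in each member? C4-C8 is further along than C1-C9 at the transition state of the cyclobutyl member, and at the transition state of the difluoromethyl member, C4-C8 is further along than C1-C9. How far along the path do the two transition states stand? The transition state is early in both members. And how is the change shared between the bonds? The two members are about the same in the share of its change in bond order that C1-C9 has made and the share of its change in bond order that C4-C8 has made, all at the transition state. Where does the path end? The reaction energy in electronic energy between the minima at the two ends of the path at ωB97M-V/def2-TZVP//B3LYP-D3(BJ)/def2-SVP in the gas phase for the cyclobutyl member, -70.9 kcal/mol, and that for the difluoromethyl member, -70.3 kcal/mol, are about the same.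

One question is left for you. Does the barrier go along with a distance at the transition state?

In this pair the lower barrier in electronic energy above the complex of the two partners at ωB97M-V/def2-TZVP//B3LYP-D3(BJ)/def2-SVP in the gas phase goes with the shorter C1-C9 distance at the transition state.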